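`O[CH2:7]O.C[C:6](O)=[O:5]`

Two hydroxyl groups sit on C7 of methanediol, `O[CH2:7]O`, and C7 also carries H7 and one further hydrogen; it has no carbon neighbour. Acetic acid, `C[C:6](O)=[O:5]`, carries a methyl group and a hydroxyl group on C6, and O5 is its carbonyl oxygen, doubly bonded to C6. The step as drawn is `O[CH2:7]O.C[C:6](O)=[O:5]>>C[C:6](O)([OH:5])[CH:7](O)O`. A class means here the same pattern of bonds that form, break or change their order, between the same elements; its members are steps of two public data sets, computed anew.

Both reactants are neutral, and the product carries no formal charge either. Four bonds are involved, and all of them run between C7, C6, O5 and H7. C7-H7 breaks. C7-C6 forms, a new carbon-carbon bond between the saturated carbon of methanediol and the carbonyl carbon of acetic acid. H7-O5 forms, a new bond from the carbonyl oxygen to the hydrogen that C7 gives up. C6-O5 drops to a single bond. The hydroxyl groups of both reactants stand outside this set of bonds and stay as drawn, as do the methyl group on C6 and the further hydrogen on C7. At the saddle point the reacting atoms form a ring of four atoms, C7, C6, O5 and H7. New in the product, `C[C:6](O)([OH:5])[CH:7](O)O`, are the bond between the two carbons and the hydroxyl group at O5: C6 now bears the methyl group, two hydroxyl groups and C7, and C7 bears two hydroxyl groups and one hydrogen.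

Geometries from B3LYP-D3(BJ)/def2-SVP; on them electronic energies in the gas phase, barriers from the separated molecules. This step's barrier is 83.5 kcal/mol at B3LYP/def2-SVP and 79.2 kcal/mol at B3LYP-D3(BJ)/def2-SVP: it moves by -4.3 kcal/mol. Its class, 89 steps computed alike, has a median of -4.8 kcal/mol for that change, with eight of ten from -6.6 kcal/mol to -3.8 kcal/mol: this step lies inside that span. For a next step of this class computed alike: add the class's median to the barrier at B3LYP/def2-SVP and allow for 1.8 kcal/mol: in eight of ten or more of these steps the sum lay that near the barrier at B3LYP-D3(BJ)/def2-SVP. For this step the sum is 78.7 kcal/mol and the barrier at B3LYP-D3(BJ)/def2-SVP 79.2 kcal/mol: 0.5 kcal/mol apart, within the allowance; taken as it is, the barrier at B3LYP/def2-SVP misses that at B3LYP-D3(BJ)/def2-SVP by 4.3 kcal/mol; this step is one of the 89 steps counted.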